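A: On seeing `O=[C:2]1[CH2:1][C:9](C(F)(F)F)=[CH:6][C@@H:5](c2ccccc2)[O:7]1>>O=[C:2]=[O:7].FC(F)(F)[C:9](=[CH2:1])/[CH:6]=[CH:5]/c1ccccc1`, the forecaster thought of a ring that opens in one event, with C1-C2 and C5-O7 stretched by unequal amounts.

B: Read the drawing for me before we go on.

A: The step drawn here, read from left to right, is a retro-hetero-Diels-Alder loss of carbon dioxide from a 3,6-dihydro-2-pyranone to a diene.

A: The ring has six atoms: C2, C1, C9, C6, C5 and O7. C5 carries the phenyl group, C9 carries the trifluoromethyl group, and C1 is a plain methylene between C2 and C9. C1-C2 and C5-O7 break, and C2 and O7 leave with the carbonyl oxygen as carbon dioxide. C1-C9, C6-C5 and O7-C2 rise to double bonds, while C9-C6 drops to a single bond.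

B: Which of the two breaking bonds did the forecaster think would stretch more?

A: It reasoned that positive and radical character would build on C5 as C5-O7 lengthened, and that the phenyl group would delocalize it. So C5-O7 should be the more advanced bond and should be long at the saddle point.

B: And the other bond?

A: The forecaster judged that the trifluoromethyl group would withdraw electrons and would do nothing for a developing center at C1. So C1-C2 should break later and should be the shorter bond at the saddle point.

B: Where on the path did it put that saddle point?

A: The forecaster reasoned that the bonds gained in carbon dioxide and the conjugation gained in the phenyl diene would pay for the broken bonds. That would leave the overall change near neutral, and it concluded that the transition state should sit roughly midway.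

B: And the height of the barrier?

A: The forecaster argued that two sigma bonds would be lost before the new pi bonds were fully formed, with no catalyst or polar solvent to assist. It expected the phenyl group to help somewhat and the trifluoromethyl group to offer little.

B: Now the calculation. What happens to C1-C2?

A: The path starts with C1-C2 at 1.52 Å at the reactant end of the path and comes to C1-C2 at 1.73 Å at the transition state. The forecast of 2.05 Å for C1-C2 was 0.32 Å too long.

B: And C5-O7?

A: The optimised structures have C5-O7 at 1.44 Å at the reactant end of the path and C5-O7 at 2.25 Å at the transition state. The forecast of 2.25 Å for C5-O7 was exactly right, which counts as a hit.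

B: What about the bonding at the saddle point?

A: The charges are IAO charges and the bond orders are of Wiberg's kind, in the IAO basis, at B3LYP-D3(BJ)/def2-SVP. The saddle point has a C1-C2 bond order of 0.65 at the transition state and a C5-O7 bond order of 0.24. In the ring around them stand a C1-C9 bond order of 1.23 and a C6-C5 bond order of 1.36, and then an O7-C2 bond order of 1.50 and a C9-C6 bond order of 1.48. The departing oxygen appears as O7 with a charge of -0.33 e at the reactant end of the path and O7 with a charge of -0.46 e at the transition state.

B: How far along are the two breaking bonds?

A: C1-C2 has covered 33% of the way to its product bond order, and C5-O7 has covered 74% of the way to its product bond order. On average the two breaking bonds stand at 54% of their change in bond order. The blind forecast that the transition state would be central holds: the transition state is central.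

B: What is the shape of the path?

A: The path has a single stage. Along the path C5-O7 changes before C1-C2.

B: Then the energies. What separates the two ends?

A: The level is M06-2X/def2-TZVP//B3LYP-D3(BJ)/def2-SVP in the gas phase and the energies are given in electronic energy, unless something else is named; a barrier is counted from the reactant at its lowest located minimum. Between the two sides stands a -1.7 kcal/mol reaction energy in electronic energy between the separate, relaxed molecules of the two sides at M06-2X/def2-TZVP//B3LYP-D3(BJ)/def2-SVP in the gas phase.

B: How high is the climb?

A: The barrier in electronic energy above the reactant at its lowest located minimum in the gas phase, always with the saddle point and the minima on both sides as optimised at B3LYP-D3(BJ)/def2-SVP, comes to 33.2 kcal/mol at B3LYP-D3(BJ)/def2-SVP, 32.0 kcal/mol at B3LYP/6-31G(d), 30.1 kcal/mol at B3LYP-D3(BJ)/def2-TZVP, 43.8 kcal/mol at M06-2X/6-31G(d) and 41.9 kcal/mol at M06-2X/def2-TZVP. The blind forecast of 36.0 kcal/mol for the barrier in electronic energy above the reactant at its lowest located minimum at M06-2X/def2-TZVP//B3LYP-D3(BJ)/def2-SVP in the gas phase was 5.9 kcal/mol too low.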